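The forecaster pictured a dipole adding across a triple bond on seeing `CC(C)/[CH:2]=[S+:1]/[O-:4].C[C:7]#[C:9]c1ccco1>>CC(C)[C@H:2]1[S:1][O:4][C:7](C)=[C:9]1c1ccco1`. As drawn, from left to right, this step is a 1,3-dipolar cycloaddition of a sulfine (a thiocarbonyl oxide) to an alkyne. Partner A is `CC(C)/[CH:2]=[S+:1]/[O-:4]`, which bears S1, C2 and O4, and partner B is `C[C:7]#[C:9]c1ccco1`, which bears C7 and C9. The drawing places a methyl group on C7, the furyl ring on C9 and an isopropyl group on C2. Two new bonds must form, C2-C9 and O4-C7, and the product holds a five-membered ring of S1, O4, C7, C9 and C2.

The forecaster reasoned that the furyl ring would make the alkyne electron-rich. It thought C2 the electrophilic end of the dipole. The main orbital interaction should then lie between the alkyne and C2. The forecaster reasoned that the oxygen end would be a weaker nucleophile toward a carbon bearing only a methyl group. It expected O4-C7 to stay the longer of the two contacts at the transition state. The forecaster assumed a usual distance for a forming carbon-carbon bond in a cycloaddition transition state. The isopropyl group on C2 should slightly reduce the electrophilicity of that carbon. The linear alkyne would have to bend, and that bending should raise the barrier. The forecaster judged sulfines moderately reactive dipoles. It thought alkynes less reactive partners than activated alkenes. The forecaster inferred its barrier from these points. The forecaster reasoned that both new bonds would still be short of their final lengths while the triple bond would already be bent. It concluded that the transition state would be central.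

Energies are given in electronic energy at ωB97M-V/def2-TZVP//B3LYP-D3(BJ)/def2-SVP in the gas phase, unless something else is named, and a barrier is counted from the separated molecules. The step as a whole comes with a -55.0 kcal/mol reaction energy in electronic energy between the separate, relaxed molecules of the two sides at ωB97M-V/def2-TZVP//B3LYP-D3(BJ)/def2-SVP in the gas phase. The climb comes out as a barrier in electronic energy above the separated molecules at ωB97M-V/def2-TZVP//B3LYP-D3(BJ)/def2-SVP in the gas phase that comes to 20.4 kcal/mol. The blind forecast of 21.0 kcal/mol for the barrier in electronic energy above the separated molecules at ωB97M-V/def2-TZVP//B3LYP-D3(BJ)/def2-SVP in the gas phase lies 0.6 kcal/mol over the calculated value and counts as a hit.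

The optimised structure of the transition state has a C2-C9 distance of 2.30 Å at the transition state. The forecast of 2.15 Å for C2-C9 is 0.15 Å shorter than the calculated value and counts as a hit. The carbon-oxygen contact stands at an O4-C7 distance of 2.06 Å. The forecast of 2.40 Å for O4-C7 is 0.34 Å longer than the calculated value. The guess that O4-C7 would stay the longer of the two contacts does not hold: it is the shorter. The product end of the path has a C2-C9 distance of 1.52 Å at the product end of the path and an O4-C7 distance of 1.36 Å.

What of the electrons? Bond orders are Wiberg bond orders in the IAO basis and charges are IAO charges, at B3LYP-D3(BJ)/def2-SVP. The oxygen end goes from a charge of -0.80 e on O4 at the reactant end of the path to a charge of -0.70 e on O4 at the transition state. On the alkyne side, C7 goes from a charge of 0.01 e on C7 at the reactant end of the path to a charge of 0.09 e on C7 at the transition state. The two molecules carry a net charge of -0.01 e on partner A at the transition state and a net charge of 0.01 e on partner B at the transition state. Among the frontier orbitals, the gap from the HOMO of partner A to the LUMO of partner B at B3LYP-D3(BJ)/def2-SVP, 6.1 eV, is larger than the gap from the HOMO of partner B to the LUMO of partner A at B3LYP-D3(BJ)/def2-SVP, 3.9 eV.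

How far have the bonds come? The new contacts carry a bond order of 0.30 for C2-C9 at the transition state and a bond order of 0.33 for O4-C7. The bonds present from the start stand at a bond order of 1.36 for C2-S1, a bond order of 2.34 for C9-C7 and a bond order of 1.12 for S1-O4. On average the two forming bonds stand at 30% of their change in bond order. The path has a single stage. The blind forecast that the transition state would be central does not hold: this is an early transition state.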